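Look first at what you can read off the drawings. Here are the two partners, `[CH:9]#[N+:6][CH2-:8]` and `CNC(=O)[CH:1]=[CH2:4]`. Take the one with nitrogen at its centre. N6 carries a formal plus charge and stands between two carbons: C9, a methine carbon joined to N6 by a triple bond, and C8, a methylene end with a formal minus charge. The other partner has a double bond, C1-C4, with two different ends. C1 bears one hydrogen and the amide group, whose nitrogen has a methyl group on it, while C4 is a terminal methylene carbon.

What does that leave open? Each end of the chain can go to either end of the double bond, and you get a fork. Path 2 joins C9 to C1 and C8 to C4: `[CH:9]#[N+:6][CH2-:8].CNC(=O)[CH:1]=[CH2:4]>>CNC(=O)[C@H:1]1[CH:9]=[N:6][CH2:8][CH2:4]1`. Path 1 makes the crossed pairing, C9 to C4 and C8 to C1: `[CH:9]#[N+:6][CH2-:8].CNC(=O)[CH:1]=[CH2:4]>>CNC(=O)[C@H:1]1[CH2:8][N:6]=[CH:9][CH2:4]1`. On either path two bonds form, and the product is a five-membered ring holding a carbon-nitrogen double bond. On both, C1-C4 drops to a single bond. On path 2, C1 and its amide group end up bonded to C9, the carbon of that double bond. On path 1, C1 ends up bonded to C8, the methylene carbon beside the ring nitrogen.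

What would you expect from the structures alone? The forecaster reasoned that C8 would be the nucleophilic end of the chain, which is probably mistaken, since in a simple nitrile ylide like this one that end is usually the methine carbon, C9. On the same probably mistaken premise, it reasoned that C9 would be the comparatively electrophilic end. The amide group was expected to act as an acceptor, with the empty orbital of the alkene polarized toward C4. The forecaster judged that C1 would be the less electrophilic carbon. From its premise about C8, the forecaster reasoned that path 2 would pair the nucleophilic end with the electrophilic end, and that path 1 would work against that polarization. The forecaster expected that path 2 would have the lower barrier, and that a definite gap would separate the two.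

The level is ωB97M-V/def2-TZVP//B3LYP-D3(BJ)/def2-SVP in the gas phase, the energies are given in electronic energy and a barrier is counted from the separated molecules, unless something else is named. The blind forecast that path 2 would have the lower barrier does not hold: the barrier in electronic energy above the separated molecules at ωB97M-V/def2-TZVP//B3LYP-D3(BJ)/def2-SVP in the gas phase on path 1, 1.4 kcal/mol, is lower than that on path 2, 2.6 kcal/mol. Then the size of the gap: the blind forecast of 3.0 kcal/mol for the gap by which path 2 would lie below the other, both barriers taken in electronic energy above the separated molecules at ωB97M-V/def2-TZVP//B3LYP-D3(BJ)/def2-SVP in the gas phase, came out 4.2 kcal/mol too large.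

You now have both barriers from the common zero, and what do they make of the fork? Path 1 is favoured over path 2, of the paths computed, and the barrier in electronic energy above the separated molecules at ωB97M-V/def2-TZVP//B3LYP-D3(BJ)/def2-SVP in the gas phase of path 2 lies 1.2 kcal/mol above that of path 1.

What do the two transition states have in common? Both have the s-cis shape, with the oxygen of the carbonyl group on the same side of its bond to C1 as the double bond C1-C4. By bond order is meant the Wiberg bond order in the IAO basis, by charge the IAO charge, at B3LYP-D3(BJ)/def2-SVP. The transition state is early in both paths, and the two paths are about the same in the mean share of their change in bond order that the two forming bonds have made and the charge on C8, all at the transition state.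

Where do the paths part? The synchronicity at the transition state of path 1, 0.78, is smaller than that at the transition state of path 2, 0.85.

Now go atom by atom through the charges. Keep the pairings in view as you read them: C9 goes to C4 on path 1 and to C1 on path 2. Path 1 has a charge of -0.09 e on C9 at the transition state of path 1, a charge of -0.24 e on C4 and a charge of -0.25 e on C1. Path 2 has a charge of -0.11 e on C9 at the transition state of path 2, a charge of -0.20 e on C1 and a charge of -0.28 e on C4.

And the two products? The reaction energy in electronic energy between the separate, relaxed molecules of the two sides at ωB97M-V/def2-TZVP//B3LYP-D3(BJ)/def2-SVP in the gas phase on path 2, -75.5 kcal/mol, is higher than that on path 1, -76.7 kcal/mol.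

One further pair of barriers remains. The barrier in electronic energy above the separated molecules at B3LYP-D3(BJ)/def2-SVP in the gas phase on path 2, 0.1 kcal/mol, is higher than that on path 1, -1.0 kcal/mol.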